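What can be read off the structures as drawn? The reaction is `CO[C:3]1=[CH:2][CH:4]=[CH:8]C1.CCC[CH:1]=[O:9]>>CCC[C@@H:1]1[C@@H:8]2C[C@@:3](OC)([CH:2]=[CH:4]2)[O:9]1`. The diene `CO[C:3]1=[CH:2][CH:4]=[CH:8]C1` carries a methoxy group on C3, and the diene `C[C:3]1=[CH:2][CH:4]=[CH:8]C1` carries a methyl group on that same atom. The partner in both cases is the aldehyde `CCC[CH:1]=[O:9]`. Two bonds form, C8-C1 and C3-O9, and the reacting atoms make a ring of six atoms at the transition state, on the exo path in both members. C1-O9, C2-C3 and C4-C8 drop to single bonds, and C4-C2 rises to a double bond. The one change stands on C3, an atom that gains a bond. C8 is the other end of the diene.

What should such a change do? The forecaster reasoned that C8 would push electron density toward the aldehyde carbon C1. It expected the methoxy lone pair to feed the diene and strengthen that push. The forecaster reasoned that positive character would collect on C3 and that the methoxy oxygen would stabilise it. The forecaster judged that a methyl group could help only weakly. It expected the methoxy member to have the lower barrier by a gap it put in figures.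

Here the level is ωB97M-V/def2-TZVP//B3LYP-D3(BJ)/def2-SVP in the gas phase, energies are told in electronic energy and a barrier is measured from the separated molecules, save where something else is named. The blind forecast that the methoxy member would have the lower barrier holds: the barrier in electronic energy above the separated molecules at ωB97M-V/def2-TZVP//B3LYP-D3(BJ)/def2-SVP in the gas phase for the methoxy member, 16.7 kcal/mol, is lower than that for the methyl member, 19.4 kcal/mol. On the size of the gap, the blind forecast of 5.0 kcal/mol for the gap by which the methoxy member would lie below the other, both barriers taken in electronic energy above the separated molecules at ωB97M-V/def2-TZVP//B3LYP-D3(BJ)/def2-SVP in the gas phase, came out 2.3 kcal/mol too large. In the calculation, the barrier in electronic energy above the separated molecules at ωB97M-V/def2-TZVP//B3LYP-D3(BJ)/def2-SVP in the gas phase of the methoxy member lies 2.7 kcal/mol below that of the methyl member.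

A gap between two barriers leaves open what differs at the two saddle points. Each has to be looked at bond by bond. By bond order is meant the Wiberg bond order in the IAO basis, by charge the IAO charge, at B3LYP-D3(BJ)/def2-SVP.

The bond to ask about now is C3-O9, which closes on the atom that carries the changed group. How long is it at each transition state? C3-O9 at the transition state of the methyl member, 2.13 Å, is shorter than that bond at the transition state of the methoxy member, 2.20 Å. Does the change reach the other new bond, C8-C1, at the other end of the diene? The two members are about the same in the C8-C1 distance, the charge on C8 and the charge on C1, all at the transition state. Within each member, which of the two new bonds has come further? At the transition state of the methoxy member, C8-C1 is further along than C3-O9, and at the transition state of the methyl member, C8-C1 is further along than C3-O9. And where does each saddle point stand along its path? The transition state is central in both members.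

What charge sits on the two atoms of the new C3-O9 bond? The charge on C3 at the transition state of the methoxy member, 0.33 e, is more positive than that at the transition state of the methyl member, 0.16 e, and the charge on O9 at the transition state of the methoxy member, -0.55 e, is more negative than that at the transition state of the methyl member, -0.51 e. Where does the step end in each member? The reaction energy in electronic energy between the separate, relaxed molecules of the two sides at ωB97M-V/def2-TZVP//B3LYP-D3(BJ)/def2-SVP in the gas phase for the methyl member, -13.0 kcal/mol, and that for the methoxy member, -13.3 kcal/mol, are about the same.

A sceptic also asks whether the gap rests on one set of energies alone. A second pair of barriers stands beside the first: the barrier in electronic energy above the separated molecules at B3LYP-D3(BJ)/def2-SVP in the gas phase for the methyl member, 16.5 kcal/mol, is higher than that for the methoxy member, 13.1 kcal/mol.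

Does the C3-O9 distance at the transition state go along with the barrier in this pair?

In this pair the lower barrier in electronic energy above the separated molecules at ωB97M-V/def2-TZVP//B3LYP-D3(BJ)/def2-SVP in the gas phase goes with the longer C3-O9 distance at the transition state.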